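In `C=C/[CH:1]=[N+:8](\C)[CH2-:9].N#CC[CH:2]=[CH2:4]>>C=C[C@@H:1]1[N:8](C)[CH2:9][CH2:4][C@@H:2]1CC#N`, the bonds that have to be made are C1-C2 and C9-C4. As drawn, from left to right, this step is a 1,3-dipolar cycloaddition of an azomethine ylide to an alkene. The dipole is `C=C/[CH:1]=[N+:8](/[CH2-:9])C`, an open chain in which C1 is doubly bonded to the cationic N8, while C9 is a methylene end that carries the formal negative charge. On C1 stands a vinyl group, and on N8 a methyl group. The alkene is `[CH2:4]=[CH:2]CC#N`, with a methylene end at C4 and a cyanomethyl group at C2. The new bond C9-C4 joins the two methylene ends, and the new bond C1-C2 joins the two carbons that bear a carbon substituent. As for what is lost, C1-N8 drops to a single bond and C2-C4 drops to a single bond, and the drawing shows no bond that breaks outright. The two molecules of the left side become the one molecule of the right side, `C=C[C@H:1]1[C@@H:2](CC#N)[CH2:4][CH2:9][N:8]1C`, a saturated ring of five atoms made up of N8, C1, C2, C4 and C9. The formal charges at N8 and C9 are gone on this side, where the molecule is neutral as drawn. C1 and C2 are stereocentres in the product, and the drawing gives each a defined configuration. The class is one in which two molecules become one; a reaction energy here is the product side's energy less the reactant side's, taken between the separate, relaxed molecules of the two sides; geometries, harmonic frequencies and energies are all computed at B3LYP-D3(BJ)/def2-SVP in the gas phase. For this step the calculation gives a reaction energy of -62.1 kcal/mol in electronic energy and of -56.6 kcal/mol with zero-point energy: its correction is +5.5 kcal/mol. Joining two molecules into one turns part of their free motion into vibrations; each vibration holds zero-point energy even at absolute zero, and the product side carries more of that energy. Over all 22,029 computed steps in which two molecules become one, whatever their class, none larger than 28 non-hydrogen atoms, the corrections centre on a median of +4.5 kcal/mol, with four in five between +3.4 kcal/mol and +5.6 kcal/mol; where no class is known, add 4.5 kcal/mol to the electronic reaction energy and keep a margin of 1.1 kcal/mol. That count is mostly of cycloadditions, though, and a whole class of any kind can lie outside its margin. In this one class 449 steps are counted: median correction +5.2 kcal/mol, four fifths of them between +4.6 kcal/mol and +6.3 kcal/mol; this step lies inside that range. With the class known, add 5.2 kcal/mol to a further step's electronic reaction energy to get the one with zero-point energy, with a margin of 1.1 kcal/mol, that range's farthest reach from its median; what the margin covers is the correction's spread, not the error of a reaction energy. On this step, by the count of molecules alone, -62.1 kcal/mol plus 4.5 kcal/mol gives -57.6 kcal/mol, 1.0 kcal/mol from the computed -56.6 kcal/mol: inside the count's margin of 1.1 kcal/mol. The class's rule on this step: -62.1 kcal/mol plus 5.2 kcal/mol gives -56.9 kcal/mol, 0.3 kcal/mol from the computed -56.6 kcal/mol, inside the class's margin of 1.1 kcal/mol; on this step the class's rule is the closer of the two. On the same geometries the more reliable ωB97M-V/def2-TZVP gives this step an electronic reaction energy of -70.7 kcal/mol.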